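Start with what sits on the reacting atoms in `CC/[CH:5]=[N+:6](/C)[CH2-:4].CO[C:3]#[CH:8]>>CC[C@@H:5]1[N:6](C)[CH2:4][C:3](OC)=[CH:8]1`. The step drawn here, read from left to right, is a 1,3-dipolar cycloaddition of an azomethine ylide to an alkyne. In the ylide, C5 carries an ethyl group and one hydrogen, C4 carries two hydrogens, and N6, the nitrogen between them, carries a methyl group. N6 has a formal plus charge, C4 has a formal minus charge, and a double bond joins C5 to N6. In the alkyne, C3 carries a methoxy group through its oxygen, C8 carries one hydrogen, and a triple bond joins the two carbons. The product is a cyclic amine, a five-membered ring running through N6, C4, C3, C8 and C5. Two bonds are new on the product side. C5-C8 forms between the ethyl-bearing carbon of the ylide and the hydrogen-bearing carbon of the alkyne. C4-C3 forms between the methylene end of the ylide and the methoxy-bearing carbon of the alkyne. No bond is gone outright. C5-N6 drops to a single bond, and C8-C3 is a double bond in the product. Neither N6 nor C4 bears a formal charge in the product, and C5 is drawn there as a stereocentre with one defined configuration.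

The two levels differ in how the energy is computed, not in the structures: the geometries are those of B3LYP-D3(BJ)/def2-SVP; the energies are electronic, in the gas phase; reaction energies are differences between the separate, relaxed molecules of the two sides. For this step the calculation gives a reaction energy of -88.0 kcal/mol at B3LYP/def2-SVP and of -94.4 kcal/mol at B3LYP-D3(BJ)/def2-SVP: a shift of -6.4 kcal/mol. Over 482 counted steps of this class, the median shift is -7.4 kcal/mol, with eight of ten between -9.2 kcal/mol and -6.0 kcal/mol; among those counted, this step lies inside that span. For a further step in this class, its reaction energy at B3LYP/def2-SVP less 7.4 kcal/mol stands for the one at B3LYP-D3(BJ)/def2-SVP, with a margin of 1.8 kcal/mol, as far as that span reaches from the median; what the margin covers is the shift's spread among the counted steps, not the error of either level. Applied to this step, the rule turns -88.0 kcal/mol into -95.4 kcal/mol (less 7.4 kcal/mol), where B3LYP-D3(BJ)/def2-SVP gives -94.4 kcal/mol, a gap of 1.0 kcal/mol, inside the margin.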